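In `CS[C:1]([N-:7][N+:4]#[C:9]C)=[O:2]>>CS[c:1]1[n:7][n:4][c:9](C)[o:2]1` the one bond to be made is C9-O2, and none is broken outright. The rest of the change lies in bonds that stay in place. N7-C1, drawn single on the left, rises to a double bond, and C1-O2 drops to a single bond in the same step. C9-N4, drawn triple on the left, stands as a double bond on the right. In the reactant `C[C:9]#[N+:4][N-:7][C:1](=[O:2])SC`, C1 carries the methylthio group, the carbonyl oxygen O2 and N7. N7 bears the formal negative charge and is joined to N4, which bears the formal positive charge. N4 is triple-bonded to C9, and C9 carries the methyl group. The product `CSc1nnc(C)o1` holds a five-membered ring. As drawn, from left to right, this step is a ring closure of an N-acyl nitrile imine to a 1,3,4-oxadiazole.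

The saddle point and the minima on both sides were optimised at B3LYP-D3(BJ)/def2-SVP, and every other level in this discussion is a single point on those geometries. How high is the barrier to closing C9-O2? How far does that figure differ from level to level on the same structures? The level is B3LYP-D3(BJ)/def2-SVP in the gas phase and the energies are given in electronic energy, unless something else is named; a barrier is counted from the minimum at the reactant end of the path. At the geometry's own level, the ring closure has a 7.7 kcal/mol barrier in electronic energy above the minimum at the reactant end of the path at B3LYP-D3(BJ)/def2-SVP in the gas phase. The single point with the dispersion term left off gives an 8.6 kcal/mol barrier in electronic energy above the minimum at the reactant end of the path at B3LYP/def2-SVP//B3LYP-D3(BJ)/def2-SVP in the gas phase. The basis set is the next thing to change, and that single point gives a 6.8 kcal/mol barrier in electronic energy above the minimum at the reactant end of the path at B3LYP-D3(BJ)/def2-TZVP//B3LYP-D3(BJ)/def2-SVP in the gas phase. A change of functional on the original basis set brings a 7.9 kcal/mol barrier in electronic energy above the minimum at the reactant end of the path at PBE0-D3(BJ)/def2-SVP//B3LYP-D3(BJ)/def2-SVP in the gas phase. The remaining level has a name of its own for both functional and basis set, and there the closure has a 7.6 kcal/mol barrier in electronic energy above the minimum at the reactant end of the path at M06-2X/6-31G(d)//B3LYP-D3(BJ)/def2-SVP in the gas phase.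

Now the energy of the whole step, taken in the same order. The geometry's own level gives a reaction energy of -26.8 kcal/mol in electronic energy between the minima at the two ends of the path at B3LYP-D3(BJ)/def2-SVP in the gas phase. Next stands a reaction energy of -26.2 kcal/mol in electronic energy between the minima at the two ends of the path at B3LYP/def2-SVP//B3LYP-D3(BJ)/def2-SVP in the gas phase. The change of basis set brings a reaction energy of -27.1 kcal/mol in electronic energy between the minima at the two ends of the path at B3LYP-D3(BJ)/def2-TZVP//B3LYP-D3(BJ)/def2-SVP in the gas phase. The change of functional brings a reaction energy of -30.9 kcal/mol in electronic energy between the minima at the two ends of the path at PBE0-D3(BJ)/def2-SVP//B3LYP-D3(BJ)/def2-SVP in the gas phase. The remaining level gives a reaction energy of -36.3 kcal/mol in electronic energy between the minima at the two ends of the path at M06-2X/6-31G(d)//B3LYP-D3(BJ)/def2-SVP in the gas phase.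

This discussion concerns one saddle point and its two minima alone. What separates each barrier from the one at the geometry's own level? For the dispersion term, the answer comes as a clause of its own: at B3LYP-D3(BJ)/def2-SVP, in electronic energy, the D3(BJ) dispersion term moves the barrier, counted from the minimum at the reactant end of the path, by 0.9 kcal/mol, which counts as about the same. Turning to the basis set, set against B3LYP-D3(BJ)/def2-SVP, B3LYP-D3(BJ)/def2-TZVP//B3LYP-D3(BJ)/def2-SVP moves the barrier, counted from the minimum at the reactant end of the path, by 0.9 kcal/mol, which counts as about the same, both in electronic energy in the gas phase. As for the change of functional, set against B3LYP-D3(BJ)/def2-SVP, PBE0-D3(BJ)/def2-SVP//B3LYP-D3(BJ)/def2-SVP moves the barrier, counted from the minimum at the reactant end of the path, by 0.2 kcal/mol, which counts as about the same, both in electronic energy in the gas phase. For the remaining level, set against B3LYP-D3(BJ)/def2-SVP, M06-2X/6-31G(d)//B3LYP-D3(BJ)/def2-SVP moves the barrier, counted from the minimum at the reactant end of the path, by 0.1 kcal/mol, which counts as about the same, both in electronic energy in the gas phase. Outside that comparison, ωB97M-V/def2-TZVP, which benchmarks usually find more accurate, gives this step a reaction energy of -36.3 kcal/mol on the same geometries.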